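`C[C:6]#[N+:3][S-:2].COC[CH:4]=[C:5](C)C>>COC[C@@H:4]1[C:6](C)=[N:3][S:2][C:5]1(C)C`

`C[C:6]#[N+:3][S-:2].C[C:5](C)=[CH:4]CC#N>>C[C:6]1=[N:3][S:2][C:5](C)(C)[C@@H:4]1CC#N`

The two reactions shown share their class: either one, taken from left to right as drawn, is a 1,3-dipolar cycloaddition of a nitrile sulfide to an alkene.

The single change between the two structures is the group on C4: a methoxymethyl group in the methoxymethyl member, a cyanomethyl group in the cyanomethyl member. The left-hand side of each reaction holds two separate molecules. One is the nitrile sulfide, a chain of C6, N3 and S2 with a methyl group on C6, a positive formal charge on N3 and a negative formal charge on S2. The other is an alkene with the double bond C4-C5, two methyl groups on C5, and a hydrogen and the changed group on C4. The right-hand side of each reaction is one neutral molecule with a five-membered ring. That ring runs through C4, C6, N3, S2 and C5. In both members C6-C4 and S2-C5 are new bonds, C6-N3 is drawn triple on the left-hand side and double on the right-hand side, and C4-C5 drops to a single bond. The formal charges on N3 and S2 are gone. The changed group stands on C4 on both sides, directly on an atom whose bonds change. Its methylene carbon is bonded to C4, and the methoxy oxygen or the cyano carbon is bonded to that methylene carbon.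

At neither level is a structure relaxed again: reactants and products stand as optimised at B3LYP-D3(BJ)/def2-SVP; only the level changes; the reaction energies stay electronic and in the gas phase; right-hand side less left-hand side, taken between the separate, relaxed molecules of the two sides: that is either member's reaction energy; two reaction energies within 1.0 kcal/mol of each other are too close to call; otherwise the more negative one is named as the lower.

Taken at B3LYP-D3(BJ)/def2-SVP, the reaction energy is -43.9 kcal/mol in the methoxymethyl member's case and -42.1 kcal/mol in the cyanomethyl member's, so that the methoxymethyl member lies 1.8 kcal/mol lower.

The reaction energies at ωB97M-V/def2-TZVP are -50.5 kcal/mol (the methoxymethyl member) and -48.9 kcal/mol (the cyanomethyl member); the difference comes to 1.6 kcal/mol, and the lower value belongs to the methoxymethyl member.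

Subtracting the methoxymethyl member's reaction energy from the cyanomethyl member's gives the energy of a formal exchange: the cyanomethyl member's reaction forwards, the methoxymethyl member's backwards.

The step from B3LYP-D3(BJ)/def2-SVP to ωB97M-V/def2-TZVP changes the reaction energy of the methoxymethyl member by -6.6 kcal/mol and that of the cyanomethyl member by -6.8 kcal/mol: the difference goes from +1.8 kcal/mol to +1.6 kcal/mol, a change of 0.2 kcal/mol.

For this class the count runs over 1,131 pairs, which draw on 621 reactions: by size, reaction energies shift by 7.4 kcal/mol in the median and differences change by 0.5 kcal/mol; eight in ten differences change by no more than 1.1 kcal/mol; a lower member can be named at B3LYP-D3(BJ)/def2-SVP in 879 pairs: at ωB97M-V/def2-TZVP the same member is lower in 798, the other in none, and the call is too close in 81; this pair was itself counted.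

If the pair is a new one of this class, the difference at B3LYP-D3(BJ)/def2-SVP serves as the estimate at ωB97M-V/def2-TZVP, to within 1.1 kcal/mol eight times out of ten; the lower member stays the lower in 798 of 879 pairs that can be ranked; for a single reaction energy the median shift is 7.4 kcal/mol, two times the difference's 0.5 kcal/mol or more; the 1.1 kcal/mol reflects how the differences scatter, not how accurate either level is.

The rule, applied to this pair, misses by 0.2 kcal/mol, within the 1.1 kcal/mol allowed; at B3LYP-D3(BJ)/def2-SVP as at ωB97M-V/def2-TZVP, the lower reaction energy belongs to the methoxymethyl member.

How often such an estimate holds was counted on some computed cases of the class; for further cases it may hold less often.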